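In `C[C@@:7]12C(C3CC3)=[CH:3][C@@H:1]([N:4]=[N:6]1)[N:5]=[N:9]2>>C[c:7]1c(C2CC2)[cH:3][cH:1][n:4][n:6]1.[N:5]#[N:9]` the reactant's bridgehead C7 bears a methyl group, bridgehead C1 bears a hydrogen, and the carbon next to C7 on the carbon bridge bears a cyclopropyl group. The step drawn here, read from left to right, is a retro-Diels-Alder loss of dinitrogen from the bicyclic adduct of an azine and an alkyne. Three bridges of two atoms each join C7 to C1. One runs through N6 and N4, joined by a double bond; one runs through N9 and N5, also joined by a double bond; the third runs through the cyclopropyl-bearing carbon and C3, joined by a carbon-carbon double bond, with a hydrogen on C3. The step removes the bridge through N9 and N5: C7-N9 breaks, N5-C1 breaks, and those two nitrogens depart as dinitrogen, held by a triple bond. The other two bridges make up the new ring of the product, a pyridazine with four carbons and two adjacent nitrogens among its six ring atoms. C7 now has three neighbours, the methyl carbon, N6 and the cyclopropyl-bearing carbon, and C1 has three, its hydrogen, N4 and C3. Both barriers are electronic energies in the gas phase, counted from the reactant at its lowest located minimum, on geometries from B3LYP-D3(BJ)/def2-SVP. 1.1 kcal/mol at B3LYP-D3(BJ)/def2-SVP, 1.9 kcal/mol at ωB97M-V/def2-TZVP: this step's barrier moves by +0.8 kcal/mol between the two. Eight of ten of the 54 steps of its class computed alike show a move between +0.7 kcal/mol and +1.1 kcal/mol, with a median of +0.9 kcal/mol: this step lies inside that span. On a next step computed alike the B3LYP-D3(BJ)/def2-SVP barrier and the class's median together estimate the barrier that ωB97M-V/def2-TZVP would give, allowance 0.2 kcal/mol: it held in eight of ten or more of these steps. By themselves this step's two barriers differ by 0.8 kcal/mol; the sum with the median, 2.0 kcal/mol, is 0.1 kcal/mol off, within the allowance. This step belongs to the 54 steps counted.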